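Look at the four-membered ring of `O=[C:5]1[CH2:2]/[C:6](=C/c2ccccn2)[O:4]1`. C5 carries the carbonyl oxygen, C2 is a methylene, O4 is the ring oxygen, and C6 holds an exocyclic double bond to a carbon that bears a pyridyl group. What has to change in this ring? The reaction as drawn is `O=[C:5]1[CH2:2]/[C:6](=C/c2ccccn2)[O:4]1>>O=[C:5]=[O:4].C(c1ccccn1)=[C:6]=[CH2:2]`. The bonds C2-C5 and O4-C6 break. C2-C6 rises to a double bond, and C5-O4 rises to a double bond. The step drawn here, read from left to right, is a loss of carbon dioxide from a 4-alkylidene beta-lactone to an allene.

What can be said about the cost with the structures alone? The forecaster reasoned that breaking two sigma bonds at once would be intrinsically costly. It reasoned that the small ring with its exocyclic double bond and the conjugating pyridyl group would bring the barrier somewhat below that of an unsubstituted lactone. And the balance of the step? The forecaster judged that release of the ring and formation of carbon dioxide would favour the products. It thought that the cumulated double bonds of the allene would eat up much of that gain. The forecaster expected conjugation with the pyridine ring to give part of it back. It concluded that the step should run modestly downhill.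

What must be fixed before any number means something? Barriers are counted from the reactant at its lowest located minimum; unless something else is named they are given in electronic energy, in the gas phase, at ωB97M-V/def2-TZVP//B3LYP-D3(BJ)/def2-SVP. The saddle point carries a barrier in electronic energy above the reactant at its lowest located minimum at ωB97M-V/def2-TZVP//B3LYP-D3(BJ)/def2-SVP in the gas phase that comes to 52.1 kcal/mol. The blind forecast of 40.0 kcal/mol for the barrier in electronic energy above the reactant at its lowest located minimum at ωB97M-V/def2-TZVP//B3LYP-D3(BJ)/def2-SVP in the gas phase was 12.1 kcal/mol too low.

A sceptic next checks the zero, and the end of the path itself is a starting point of its own. From there the calculation returns a barrier in electronic energy above the minimum at the reactant end of the path at ωB97M-V/def2-TZVP//B3LYP-D3(BJ)/def2-SVP in the gas phase that comes to 52.1 kcal/mol.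

What does the method do to the figure, with the geometries left alone? With the saddle point and the minima on both sides kept as optimised at B3LYP-D3(BJ)/def2-SVP, the barrier in electronic energy above the reactant at its lowest located minimum in the gas phase comes to 47.8 kcal/mol at B3LYP-D3(BJ)/def2-SVP, 48.0 kcal/mol at B3LYP/6-31G(d), 44.5 kcal/mol at B3LYP-D3(BJ)/def2-TZVP, 52.2 kcal/mol at ωB97X-D/def2-TZVP and 52.1 kcal/mol at ωB97M-V/def2-TZVP. One shift at a time, then. In electronic energy in the gas phase, the change from B3LYP-D3(BJ)/def2-SVP to B3LYP/6-31G(d)//B3LYP-D3(BJ)/def2-SVP moves the barrier, counted from the reactant at its lowest located minimum, by 0.2 kcal/mol, which counts as about the same. Next, in electronic energy in the gas phase, the change from B3LYP-D3(BJ)/def2-SVP to B3LYP-D3(BJ)/def2-TZVP//B3LYP-D3(BJ)/def2-SVP lowers the barrier, counted from the reactant at its lowest located minimum, by 3.3 kcal/mol. And finally, in electronic energy in the gas phase, the change from B3LYP-D3(BJ)/def2-SVP to ωB97X-D/def2-TZVP//B3LYP-D3(BJ)/def2-SVP raises the barrier, counted from the reactant at its lowest located minimum, by 4.4 kcal/mol.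

Does a surrounding continuum matter? Going from the gas phase to a conductor-like polarizable continuum model of acetonitrile at B3LYP-D3(BJ)/def2-SVP, in electronic energy, lowers the barrier, counted from the reactant at its lowest located minimum, by 1.6 kcal/mol. Two more continuum settings come next: going from the gas phase to a conductor-like polarizable continuum model of toluene at B3LYP-D3(BJ)/def2-SVP, in electronic energy, moves the barrier, counted from the reactant at its lowest located minimum, by 0.8 kcal/mol, which counts as about the same, and going from the gas phase to the SMD (solvation model based on density) continuum model of toluene at B3LYP-D3(BJ)/def2-SVP, in electronic energy, moves the barrier, counted from the reactant at its lowest located minimum, by 0.5 kcal/mol, which counts as about the same.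

Where does the step lead? The path closes with a reaction energy of -0.8 kcal/mol in electronic energy between the minima at the two ends of the path at ωB97M-V/def2-TZVP//B3LYP-D3(BJ)/def2-SVP in the gas phase. A second level reports a reaction energy of -1.9 kcal/mol in electronic energy between the minima at the two ends of the path at B3LYP-D3(BJ)/def2-SVP in the gas phase. The separated molecules come with a reaction energy of 1.2 kcal/mol in electronic energy between the separate, relaxed molecules of the two sides at ωB97M-V/def2-TZVP//B3LYP-D3(BJ)/def2-SVP in the gas phase. The blind forecast of -8.0 kcal/mol for the reaction energy in electronic energy between the separate, relaxed molecules of the two sides at ωB97M-V/def2-TZVP//B3LYP-D3(BJ)/def2-SVP in the gas phase was 9.2 kcal/mol too low.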